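The forecaster could see the drawn structures and the bonds that change; it could see no computed length, energy or charge. The step as drawn is `CC(=O)N[CH2:8][CH2:9][S@@:5](C)=[O:6]>>CC(=O)N[CH:8]=[CH2:9].C[S:5][OH:6]`. As drawn, from left to right, this step is a sulfoxide syn elimination.

On the left stands one molecule, `CC(=O)N[CH2:8][CH2:9][S@@:5](C)=[O:6]`. An acetyl group sits on a nitrogen, that nitrogen sits on C8, C8 is joined to C9, and C9 is joined to S5, which bears a methyl group and O6. On the right stand two molecules, `[CH2:9]=[CH:8]NC(C)=O` and `C[S:5][OH:6]`. The nitrogen now hangs on a carbon-carbon double bond, and S5 keeps its methyl group and O6, with the former H8 on O6. So H8-O6 forms, H8-C8 breaks and C9-S5 breaks, while C8-C9 rises to a double bond and S5-O6 drops to a single bond. The acetyl group and the methyl group are carried through as they stand.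

The forecaster reasoned that O6 would abstract H8 from C8 while C9-S5 cleaved. It reasoned that the nitrogen lone pair on C8 would conjugate into the developing double bond. The forecaster argued that partial positive character at C8 would be delocalized onto that nitrogen. The forecaster expected this electronic help to lower the free-energy barrier against that of a plain alkyl sulfoxide. For the geometry, C9-S5 should be stretched substantially without being fully broken at the transition state. H8-C8 should be considerably lengthened as the hydrogen moved toward O6. The forming H8-O6 bond was expected to be partly made. The forecaster judged that both breaking bonds would be significantly but incompletely broken and that the alkene would be only partly formed. It concluded that the transition state would be central.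

The calculation locates a saddle point with a single imaginary frequency of 1335i cm-1, and the path runs in one stage. For the old bond of the hydrogen, the path opens with an H8-C8 distance of 1.10 Å at the reactant end of the path, and next comes an H8-C8 distance of 1.37 Å at the transition state. The forecast of 1.40 Å for H8-C8 came out 0.03 Å too long, which counts as a hit. The atom that receives the hydrogen stands at an H8-O6 distance of 1.25 Å, and then comes an H8-O6 distance of 0.97 Å at the product end of the path. On the sulfur side of the molecule, the path opens with a C9-S5 distance of 1.86 Å at the reactant end of the path, and next comes a C9-S5 distance of 2.38 Å at the transition state. The forecast of 2.30 Å for C9-S5 came out 0.08 Å too short, which counts as a hit. The four atoms H8, C8, C9 and S5 span a dihedral, and the optimised structure has an angle H8-C8-C9-S5 of -12° at the transition state.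

How far has each bond come at the saddle point? The charges are IAO charges and the bond orders are of Wiberg's kind, in the IAO basis, at B3LYP-D3(BJ)/def2-SVP. The structure carries an H8-C8 bond order of 0.44 at the transition state, an H8-O6 bond order of 0.44 and a C9-S5 bond order of 0.44. The bond order of H8-C8 at the transition state, 0.44, and that of C9-S5, 0.44, are about the same. C8-C9 is drawn single on the left and double on the right. Between these two drawings stands a C8-C9 bond order of 1.36 at the transition state. H8-C8 has covered 53% of the way to its product bond order; H8-O6 has covered 51% of the way to its product bond order; C9-S5 has covered 49% of the way to its product bond order. The three forming and breaking bonds have made 51% of their change in bond order on average. As for the look of the saddle point, the blind forecast that the transition state would be central holds: the transition state is central. H8-C8 and H8-O6 are about equally far along at the transition state, and along the path H8-C8 and H8-O6 change together.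

What does the vibration at the saddle point consist of? H8-C8 makes up 50% of the stretching of the three forming and breaking bonds in the imaginary mode, H8-O6 makes up 50% of the stretching of the three forming and breaking bonds in the imaginary mode, and C9-S5 makes up 0% of the stretching of the three forming and breaking bonds in the imaginary mode.

Which atoms change their charge on the way to the saddle point? The sulfur atom shows 1.03 e on S5 at the reactant end of the path, then 0.65 e on S5 at the transition state. Its oxygen shows -0.88 e on O6 at the reactant end of the path, then -0.69 e on O6 at the transition state. The migrating hydrogen shows 0.16 e on H8 at the reactant end of the path, then 0.23 e on H8 at the transition state. The carbon that parts from sulfur shows -0.39 e on C9 at the reactant end of the path, then -0.27 e on C9 at the transition state.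

How high is the climb to this structure? Barriers are counted from the reactant at its lowest located minimum; unless something else is named they are given in free energy (harmonic, 1 atm), in the gas phase, at ωB97M-V/def2-TZVP//B3LYP-D3(BJ)/def2-SVP. For the whole step, the two sides are separated by a reaction energy in free energy (harmonic, 1 atm) between the separate, relaxed molecules of the two sides at ωB97M-V/def2-TZVP//B3LYP-D3(BJ)/def2-SVP in the gas phase that comes to 2.2 kcal/mol. Now the effect of a surrounding medium on the climb. Going from the gas phase to a conductor-like polarizable continuum model of acetonitrile at B3LYP-D3(BJ)/def2-SVP, in electronic energy, raises the barrier, counted from the reactant at its lowest located minimum, by 1.6 kcal/mol. Going from the gas phase to a conductor-like polarizable continuum model of toluene at B3LYP-D3(BJ)/def2-SVP, in electronic energy, moves the barrier, counted from the reactant at its lowest located minimum, by 0.9 kcal/mol, which counts as about the same. Back in the isolated molecule, the choice of method comes next. The barrier in free energy (harmonic, 1 atm) above the reactant at its lowest located minimum in the gas phase, always with the saddle point and the minima on both sides as optimised at B3LYP-D3(BJ)/def2-SVP, comes to 24.9 kcal/mol at B3LYP-D3(BJ)/def2-SVP, 30.0 kcal/mol at B3LYP/6-31G(d), 32.2 kcal/mol at B3LYP-D3(BJ)/def2-TZVP, 29.5 kcal/mol at ωB97X-D/def2-SVP and 36.8 kcal/mol at ωB97M-V/def2-TZVP. The blind forecast of 28.0 kcal/mol for the barrier in free energy (harmonic, 1 atm) above the reactant at its lowest located minimum at ωB97M-V/def2-TZVP//B3LYP-D3(BJ)/def2-SVP in the gas phase came out 8.8 kcal/mol too low.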